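I start with what is drawn. One partner is `[H]/N=[C:3](/N)[CH2:7][CH:4]=[O:9]`. C7 is a methylene carbon. On one side it is joined to C3, the carbon that carries the imine nitrogen and the amino group. On the other side it is joined to C4, the aldehyde carbon, which is double-bonded to O9. The other partner is methanol, `C[OH:1]`, with H1 on O1. The product is `[H]/N=[C:3](/N)[CH:4]([OH:9])[CH2:7][O:1]C`.

Now I compare the two sides. In the product C3 sits on C4. So C4-C3 forms and C7-C3 breaks. C7 carries the methoxy oxygen, so C7-O1 forms. H1 ends up on the former carbonyl oxygen: O9-H1 forms and O1-H1 breaks. C4-O9 drops to a single bond. That makes three bonds formed and two broken. The reacting atoms form a ring of six atoms at the transition state.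

What would one say from the structures alone? The forecaster reasoned that a plain carbon chain has no cause to rearrange. It reasoned that methanol is a weak nucleophile and that C7 offers no leaving group other than the migrating carbon. A very costly climb was therefore expected. On the sequence, the forecaster thought that H1 would go to O9 at the outset, because a protonated carbonyl should pull C3 across. O1 was expected to close on C7 only afterwards. The forecaster concluded that the transition state would be central, and it expected the descent to run through a second, hidden stage.

Now I walk the path. I fix my conventions before I go. For the energies, barriers are counted from the complex of the two partners; unless something else is named they are given in electronic energy, in the gas phase, at B3LYP-D3(BJ)/def2-SVP. For the bonds, bond orders are Wiberg bond orders in the IAO basis.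

I look at the reactant end. Where do C3, O1 and H1 stand there? In the calculation, 1% into the stretch of the path in which the bonds change, the electronic energy at B3LYP-D3(BJ)/def2-SVP in the gas phase stands at 36.3 kcal/mol above the complex of the two partners; C4-C3 is 2.07 Å long (bond order 0.13), C7-O1 is 2.59 Å long (0.01), O9-H1 is 1.86 Å long (0.06), C7-C3 is 1.74 Å long (0.77), O1-H1 is 0.97 Å long (0.80).

Next I want the top. How high is it? The computed path passes over a barrier in electronic energy above the complex of the two partners at B3LYP-D3(BJ)/def2-SVP in the gas phase that comes to 71.3 kcal/mol. A single-point check on the same geometry yields a barrier in electronic energy above the complex of the two partners at ωB97M-V/def2-TZVP//B3LYP-D3(BJ)/def2-SVP in the gas phase that comes to 72.6 kcal/mol. On the height: the blind forecast of 55.0 kcal/mol for the barrier in electronic energy above the complex of the two partners at B3LYP-D3(BJ)/def2-SVP in the gas phase came out 16.3 kcal/mol too low.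

Where on the path is that top? I find that the transition state comes at 45% of the stretch of the path in which the bonds change. The blind forecast that the transition state would be central does not hold: judged by how far the bond changes have come, the transition state is early.

Now the sequence of the bonds. I take the carbon shift and the capture by the methanol oxygen as my pair. Here along the path C7-O1 lags behind C7-C3. The same question for the new carbon-carbon bond: along the path C4-C3 changes before C7-O1. Then the proton. Its two bonds are one event, as along the path O9-H1 and O1-H1 change together. Against the carbon shift, along the path C7-C3 changes before O9-H1. So the forecast that H1 would go to O9 at the outset does not hold. As for proton against methoxy capture, the blind forecast that O9-H1 would change before C7-O1 along the path stays open: the calculation does not settle it.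

Is there a pause on the way down? Concerning the shape of the path, the forecast that the path would run in two stages does not hold: the path runs in one stage.

I finish at the product end. There I look at the methoxy carbon-oxygen contact, at the hydroxyl hydrogen, and at how much energy is still left to give back. Close to the end, 97% into the stretch of the path in which the bonds change, the electronic energy at B3LYP-D3(BJ)/def2-SVP in the gas phase stands at 15.5 kcal/mol above the complex of the two partners; C4-C3 is 1.55 Å long (bond order 0.93), C7-O1 is 1.57 Å long (0.90), O9-H1 is 0.98 Å long (0.75), C7-C3 is 2.50 Å long (0.01), O1-H1 is 1.66 Å long (0.12).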